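Take this reaction, and read the groups on and next to its reacting atoms: `COC(=O)[C:1]1=[CH:2][C@@H:4]2[C@H](C)[C@@H]([N+](=O)[O-])[C@H:5]1[O:6][C:8]2=O>>COC(=O)[C:1]1=[CH:5][C@H]([N+](=O)[O-])[C@@H](C)[CH:4]=[CH:2]1.O=[C:8]=[O:6]`. The step drawn here, read from left to right, is a retro-Diels-Alder loss of carbon dioxide from the bicyclic adduct of a 2-pyrone and an alkene.

What sits on C5? You find one hydrogen, the ring oxygen O6, the ring carbon C1 and the carbon that bears the nitro group. The nitrogen of that nitro group has a formal positive charge, and one of its oxygens has a formal negative charge. C1 carries the methyl ester and is joined by a double bond to C2, which has one hydrogen. And what sits on C4? You find one hydrogen, the carbonyl carbon C8, that same C2 and the carbon that bears the methyl group. The nitro-bearing carbon and the methyl-bearing carbon are bonded to each other. C8 holds a doubly bonded oxygen beside its single bond to O6.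

What is the molecule on the left? It is one bicyclic adduct with C4 and C5 as bridgeheads, and three bridges link them: C2 and C1, the two substituted carbons, and C8 with O6. What stands on the right? You have two molecules. One is carbon dioxide, made of C8, O6 and the carbonyl oxygen of C8. The other is a single six-membered carbon ring with two double bonds.

Which bonds are gone? C4-C8 breaks and C5-O6 breaks. Which bonds are new between atoms that were apart? There are none. What changes among the bonds that stay? C4-C2 rises to a double bond, C1-C5 rises to a double bond, O6-C8 rises to a double bond, and C2-C1 drops to a single bond.

Electronic energies in the gas phase are used throughout; by reaction energy is meant the difference between the separate, relaxed molecules of the two sides; both levels are run on one set of geometries, from B3LYP-D3(BJ)/def2-SVP. At B3LYP/def2-SVP this step's reaction energy is -10.2 kcal/mol; at B3LYP-D3(BJ)/def2-SVP it is -4.3 kcal/mol; the shift is +5.9 kcal/mol. In this class, with 384 steps counted, the same change of level shifts the reaction energy by +6.2 kcal/mol in the median, by +5.5 kcal/mol to +7.2 kcal/mol in eight of ten; this step is among those counted and lies inside that span. For a further step of this class, the reaction energy at B3LYP-D3(BJ)/def2-SVP is estimated as the one at B3LYP/def2-SVP plus 6.2 kcal/mol, give or take 1.0 kcal/mol, as far as that span reaches from the median; the margin is on the shift between the two levels alone, not on how accurate either level is. For this step the rule yields -10.2 kcal/mol plus 6.2 kcal/mol, that is -4.0 kcal/mol, where B3LYP-D3(BJ)/def2-SVP gives -4.3 kcal/mol, a gap of 0.3 kcal/mol, inside the margin.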